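`[BH3-:1][NH3+:4].C[C:3](C)=[N:7]c1c(F)c(F)c(F)c(F)c1F>>[BH2:1][NH2:4].C[CH:3](C)[NH:7]c1c(F)c(F)c(F)c(F)c1F`

`[BH3-:1][NH3+:4].CC[N:7]=[C:3](C)C>>[BH2:1][NH2:4].CC[NH:7][CH:3](C)C`

Taken from left to right as drawn, the one reaction is a transfer of two hydrogens from an amine borane to an imine and so is the other.

Same in the pentafluorophenyl member and the ethyl member: the left-hand side has the amine borane, with B1 bonded to N4, H1 on B1 and H4 on N4, and an imine whose C3 carries two methyl groups and is double-bonded to N7. The right-hand side has two molecules as well. In one, B1 and N4 are bonded to each other, and each carries two hydrogens. The other is an amine with the former H1 on C3 and the former H4 on N7.

Bond changes, for both reactions at once. New on the right-hand side: H1-C3 and H4-N7. Gone from it: B1-H1 and H4-N4. C3-N7 drops to a single bond.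

The one group that changes is the substituent on N7. In the pentafluorophenyl member it is a six-membered carbon ring with five fluorines, bonded to N7 through the one ring carbon that has no fluorine. In the ethyl member it is an ethyl group, bonded to N7 through its methylene carbon. On both sides of each reaction the group sits directly on N7, an atom whose bonds change, and C3 is the next atom along from N7.

For both members the reaction energy is taken between the separate, relaxed molecules of the two sides, right-hand side less left-hand side; lower means further towards the negative; at 1.0 kcal/mol or less apart, two reaction energies are too close to call; in the solvent model no structure is relaxed again: reactants and products stand as optimised in the gas phase; only the medium changes; the reaction energies stay electronic and at B3LYP-D3(BJ)/def2-SVP.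

The reaction energies in the gas phase are -28.9 kcal/mol (the pentafluorophenyl member) and -26.2 kcal/mol (the ethyl member); the difference comes to 2.7 kcal/mol, and the lower value belongs to the pentafluorophenyl member.

Taken in a conductor-like polarizable continuum model of acetonitrile, the reaction energy is -17.0 kcal/mol in the pentafluorophenyl member's case and -14.2 kcal/mol in the ethyl member's: a difference of 2.8 kcal/mol, and the pentafluorophenyl member lies lower.

The difference, the ethyl member's reaction energy less the pentafluorophenyl member's, is what a formal exchange would cost or give: the ethyl member's reaction forwards together with the pentafluorophenyl member's backwards.

The step from the gas phase to the conductor-like model of acetonitrile changes the reaction energy of the pentafluorophenyl member by +11.9 kcal/mol and that of the ethyl member by +12.0 kcal/mol; the difference between the two changes by 0.1 kcal/mol, from +2.7 kcal/mol to +2.8 kcal/mol.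

For 151 pairs from 125 reactions of the class, a pair's difference changes by a median of 0.5 kcal/mol, against 10.8 kcal/mol for a reaction energy alone, both as sizes; in eight pairs out of ten the change is 1.1 kcal/mol or less; a lower member can be named in the gas phase in 95 pairs: in the conductor-like model of acetonitrile the same member is lower in 91, the other in none, and the call is too close in 4; this pair was itself counted.

On a further pair from this class, the difference in the conductor-like model of acetonitrile can be put equal to the one in the gas phase, a rule that is off by 1.1 kcal/mol or less eight times out of ten; the lower member stays the lower in 91 of 95 pairs that can be ranked; one reaction energy alone shifts by 10.8 kcal/mol in the median, at least double the 0.5 kcal/mol of a difference; the accuracy of the continuum model is not what these counts test.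

In this pair the difference changes by 0.1 kcal/mol, within the rule's 1.1 kcal/mol; the ranking is the same both times: the pentafluorophenyl member lies lower in the gas phase and in the conductor-like model of acetonitrile.

How often such an estimate holds was counted on some computed cases of the class; for further cases it may hold less often.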